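In `N#Cc1cccc([C:7]#[N+:4][N-:3][CH:2]=[CH2:8])c1>>N#Cc1cccc([C:7]2=[N:4][N:3]=[CH:2][CH2:8]2)c1`, a benzene ring sits on C7 and carries a cyano group meta to that carbon, while C2 and C8 make up the vinyl group on N3. The step drawn here, read from left to right, is a 1,5-electrocyclisation of an N-vinyl nitrile imine.

The reactant is an open chain. C7 is triple-bonded to N4, N4 bears a formal positive charge, and N3 bears a formal negative charge. C2 holds one hydrogen, and C8, the methylene end of the vinyl group, holds two. The product is a neutral ring of five atoms: C7, N4, N3, C2 and C8. The new bond is C7-C8, which joins the carbon bearing the aryl group to the methylene end and closes this ring. No bond breaks outright in the drawing. C7-N4 is a triple bond on the reactant side and a double bond on the product side. N3-C2 rises to a double bond, and C2-C8 drops to a single bond. Both formal charges are absent from the product as drawn. In the product, C8 is a ring methylene carbon with its two hydrogens, and C7 and C2 each carry a ring double bond to nitrogen.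

The class is one in which one molecule becomes another; for both reaction energies the reactant side's energy is taken off the product side's: a difference between the reactant and the product, each at its lowest located minimum; the level is B3LYP-D3(BJ)/def2-SVP in the gas phase, for geometries and harmonic frequencies too; free energies are for ideal gases at 298.15 K, each species at 1 atm. This step has an electronic reaction energy of -39.0 kcal/mol; in free energy it stands at -35.3 kcal/mol: a correction of +3.7 kcal/mol. Of this correction +0.6 kcal/mol is zero-point energy and thermal enthalpy and +3.1 kcal/mol the entropy term. For the 14,077 computed steps of whatever class in which one molecule becomes another, the largest with 26 non-hydrogen atoms, 0.0 kcal/mol is the median correction, and from -1.7 kcal/mol to +2.8 kcal/mol lie four in five; for any such step of a class not counted here the electronic reaction energy stands as the estimate; margin 2.8 kcal/mol. For the 133 steps counted in this class alone the correction has a median of +3.5 kcal/mol and spans +2.4 kcal/mol to +4.0 kcal/mol in four cases of five; this step lies inside that range. The reaction energy in free energy of a further step of this class is estimated by its electronic reaction energy plus 3.5 kcal/mol, the margin being 1.1 kcal/mol (how far that range reaches from its median); the two margins come from how far the corrections scatter; the error of the level itself is in neither. On this step the coarser rule adds nothing: -39.0 kcal/mol against -35.3 kcal/mol computed, 3.7 kcal/mol apart, outside the coarser rule's margin of 2.8 kcal/mol. The class's rule on this step: -39.0 kcal/mol plus 3.5 kcal/mol gives -35.5 kcal/mol, 0.2 kcal/mol from the computed -35.3 kcal/mol, inside the class's margin of 1.1 kcal/mol; on this step the class's rule is the closer of the two. This step's electronic reaction energy is better taken from ωB97M-V/def2-TZVP, which on the same geometries gives -51.5 kcal/mol.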